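Let us put the step on the board: `c1(NC(c2c3[n:8]cc(C(C)=O)c(C)n3nc2)=O)ccccc1.C[CH2:2][Br:5]>>c1(NC(c2cnn3c(c(c[n+:8]([CH2:2]C)c23)C(C)=O)C)=O)ccccc1.[Br-:5]`. N8 belongs to the six-membered ring, and its two neighbours are a ring carbon bearing one hydrogen and the ring-fusion carbon. The next carbon around from that hydrogen-bearing carbon carries the acetyl group. The ring-fusion carbon is joined to the carbon of the five-membered ring that holds the carboxamide group, whose nitrogen bears a phenyl ring. On the bromoethane, C2 bears a methyl group, two hydrogens and Br5. Which bonds change? N8-C2 forms and C2-Br5 breaks. In the product N8 carries a formal positive charge, and Br5 stands alone as bromide.

The step is an SN2 attack on an alkyl halide by the ring nitrogen of a pyridine-type heteroarene.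

What would one expect from these structures alone? The forecaster reasoned that two neutral partners giving a cation and an anion would pay for the growing charge separation with a high barrier. It judged N8 a poor nucleophile, with the acetyl and carboxamide groups drawing electron density from the fused ring. The forecaster expected the neighbouring carboxamide to add further cost. The methyl group on C2 should slow the backside approach. The forecaster thought that charge would have to build before bromide could depart. It expected a late transition state for so weak a nucleophile, with C2-Br5 well stretched and N8-C2 clearly developed.

Now to the geometry. Two lengths frame the question: the computation shows C2-Br5 measuring 1.96 Å at the path's reactant end and an N8-C2 distance of 1.48 Å at the end of the path. The optimised structure between them has 1.91 Å for N8-C2 and 2.60 Å for C2-Br5 at the transition state. Taking N8-C2, the guess of 1.97 Å for N8-C2 proved 0.06 Å too long. The forecast of 2.58 Å for C2-Br5 turned out 0.02 Å too short.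

We need one word on terms here: GFN2-xTB supplied both the charges and the Wiberg bond orders. How far have the two bonds changed? We read N8-C2 with a bond order of 0.42 at the saddle point beside C2-Br5 with a bond order of 0.44. And which partner gives up electrons? The substrate has given up charge at the saddle point, and the bromoethane has taken up charge at the transition state.

That leaves the question of height. The origin of both energies and geometries is OrbMol v2, which is a neural network potential. For our purposes, gas-phase free energy (low modes treated after Grimme, at 298 K and 1 atm) is meant, counted from the partners' complex, except where stated. The step has a barrier of 45.6 kcal/mol. The blind forecast of 34.0 kcal/mol for the barrier lay 11.6 kcal/mol too low. The barrier belongs to a single initial conformer. The potential stands in for ωB97M-V/def2-TZVPD.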